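The five-membered ring of `N#C[c:5]1[cH:1][cH:7]o[cH:6]1` carries a cyano group on C5, and C5 is bonded to C6, one of the two ring carbons beside the oxygen. The other such carbon, C7, bears a hydrogen and has C1 next to it. The alkene `O=C/[CH:2]=[CH:8]/c1ccco1` has a formyl group on C2 and a furan ring on C8. The two molecules combine as drawn here: `N#C[c:5]1[cH:1][cH:7]o[cH:6]1.O=C/[CH:2]=[CH:8]/c1ccco1>>N#C[C:5]1=[CH:1][C@@H:7]2O[C@H:6]1[C@H:2](C=O)[C@H:8]2c1ccco1`. The step drawn here, read from left to right, is a Diels-Alder reaction. C7-C8 forms and C6-C2 forms, and these two new bonds close a six-membered carbon ring with the oxygen left as a bridge between C6 and C7. C1-C5 rises to a double bond, and C5-C6, C1-C7 and C8-C2 drop to single bonds. The transition state in this calculation is endo, with the formyl group s-cis to the reacting C8-C2 double bond.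

How high is that saddle point? And which number should a chemist quote for it, when one saddle point can be counted in several kinds of energy and from more than one starting point?

Unless something else is named, an energy here is an electronic energy at ωB97M-V/def2-TZVP on geometries from B3LYP-D3(BJ)/def2-SVP in the gas phase and a barrier is counted from the separated molecules. For this saddle point the calculation finds a barrier of 22.8 kcal/mol at ωB97M-V/def2-TZVP//B3LYP-D3(BJ)/def2-SVP in the gas phase, in electronic energy, above the separated molecules.

Now take the kinds of energy in turn, starting from that bare electronic energy. Zero-point energy is the vibrational energy that a molecule keeps even at absolute zero. With that term included, the step shows a barrier of 23.7 kcal/mol at ωB97M-V/def2-TZVP//B3LYP-D3(BJ)/def2-SVP in the gas phase, in electronic energy with zero-point energy, above the separated molecules. Enthalpy comes next, and there the step has a barrier of 23.2 kcal/mol at ωB97M-V/def2-TZVP//B3LYP-D3(BJ)/def2-SVP in the gas phase, in enthalpy, above the separated molecules. Moving on to free energy, the same saddle point carries a barrier of 36.8 kcal/mol at ωB97M-V/def2-TZVP//B3LYP-D3(BJ)/def2-SVP in the gas phase, in free energy (harmonic, 1 atm), above the separated molecules. The low modes get their own treatment in the next number, a barrier of 37.7 kcal/mol at ωB97M-V/def2-TZVP//B3LYP-D3(BJ)/def2-SVP in the gas phase, in free energy (low modes after Grimme, 1 atm), above the separated molecules. The standard state is the last thing to change, which brings a barrier of 34.9 kcal/mol at ωB97M-V/def2-TZVP//B3LYP-D3(BJ)/def2-SVP in the gas phase, in free energy (harmonic, 1 M), above the separated molecules. With both changes made, the calculation arrives at a barrier of 35.8 kcal/mol at ωB97M-V/def2-TZVP//B3LYP-D3(BJ)/def2-SVP in the gas phase, in free energy (low modes after Grimme, 1 M), above the separated molecules.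

Every number so far starts from the separated molecules. The two partners can also meet in a complex, and the count can begin there. From that complex the step has a barrier of 27.6 kcal/mol at ωB97M-V/def2-TZVP//B3LYP-D3(BJ)/def2-SVP in the gas phase, in electronic energy, above the complex of the two partners. In free energy, the same starting point gives a barrier of 30.3 kcal/mol at ωB97M-V/def2-TZVP//B3LYP-D3(BJ)/def2-SVP in the gas phase, in free energy (harmonic, 1 atm), above the complex of the two partners.

How far apart do the two starting points lie? Counted from the complex of the two partners the barrier in electronic energy at B3LYP-D3(BJ)/def2-SVP in the gas phase is 7.1 kcal/mol higher than counted from the separated molecules. The depth of the complex is no sharp number here: in a double-zeta basis close partners borrow each other's basis functions, and that lowers both the complex and the transition state by a few kcal/mol against the separated molecules.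

Where does the step lead? The step shows a 7.3 kcal/mol reaction energy at B3LYP-D3(BJ)/def2-SVP in the gas phase, in electronic energy, between the minima at the two ends of the path. The calculation also finds a -1.4 kcal/mol reaction energy at ωB97M-V/def2-TZVP//B3LYP-D3(BJ)/def2-SVP in the gas phase, in electronic energy, between the minima at the two ends of the path.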